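On seeing `Cc1ccc([NH2+:3][BH3-:4])cc1.[CH2:7]=[O:6]>>Cc1ccc([NH:3][BH2:4])cc1.[CH3:7][OH:6]`, the forecaster pictured H4 moving from B4 to C7 and H3 moving from N3 to O6 in a single cyclic pass.

As drawn, from left to right, this step is a transfer of two hydrogens from an amine borane to a carbonyl group.

Partner A is `[BH3-:4][NH2+:3]c1ccc(C)cc1`, which bears N3, B4, H3 and H4, and partner B is `[CH2:7]=[O:6]`, which bears O6 and C7.

What does the drawing itself show? In partner A, N3 carries H3, a second hydrogen and a para-methylphenyl group, and B4 carries three hydrogens, one of them H4. N3 bears a formal positive charge and B4 a formal negative charge. In partner B, C7 carries two hydrogens and is doubly bonded to O6. Two bonds form, H3-O6 and H4-C7, and two break, H3-N3 and B4-H4. C7-O6 drops to a single bond, and the formal charges on N3 and B4 are absent from the drawn product.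

What should the passage between these structures look like? The forecaster reasoned that the loss of those formal charges and the two new bonds should make the step clearly favourable. That pull was thought to move the transition state toward the reactant side for the bonds that form. The forecaster argued that the cyclic arrangement avoided charge separation. It also reasoned that two strong bonds had to stretch at once, and that these two effects set the height of the barrier. The forecaster expected B4-H4 to be noticeably stretched at the transition state but still unbroken. The new H3-O6 bond was expected to be still long at that point, with H3 only partly detached from N3. The forecaster concluded that the transition state would be central, neither very early nor very late.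

What do the two partners offer before they meet? Partner A has the HOMO of partner A at -6.9 eV at B3LYP-D3(BJ)/def2-SVP and the LUMO of partner A at -0.8 eV at B3LYP-D3(BJ)/def2-SVP. Partner B has the HOMO of partner B at -7.4 eV at B3LYP-D3(BJ)/def2-SVP and the LUMO of partner B at -1.3 eV at B3LYP-D3(BJ)/def2-SVP. The gap from the HOMO of partner A to the LUMO of partner B at B3LYP-D3(BJ)/def2-SVP, 5.6 eV, is smaller than the gap from the HOMO of partner B to the LUMO of partner A at B3LYP-D3(BJ)/def2-SVP, 6.6 eV.

How high is the pass between the two ends of the step? The path has a single stage. Barriers are counted from the complex of the two partners; unless something else is named they are given in electronic energy, in the gas phase, at PBE0-D3(BJ)/def2-TZVP//B3LYP-D3(BJ)/def2-SVP. For this step the calculation gives a barrier in electronic energy above the complex of the two partners at PBE0-D3(BJ)/def2-TZVP//B3LYP-D3(BJ)/def2-SVP in the gas phase that comes to 4.7 kcal/mol. The blind forecast of 21.0 kcal/mol for the barrier in electronic energy above the complex of the two partners at PBE0-D3(BJ)/def2-TZVP//B3LYP-D3(BJ)/def2-SVP in the gas phase came out 16.3 kcal/mol too high. The step as a whole comes with a reaction energy of -25.3 kcal/mol in electronic energy between the minima at the two ends of the path at PBE0-D3(BJ)/def2-TZVP//B3LYP-D3(BJ)/def2-SVP in the gas phase.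

How stretched is the bond from boron to its departing hydrogen? The computed path pairs B4-H4 at 1.22 Å at the reactant end of the path with B4-H4 at 1.36 Å at the transition state. The forecast of 1.38 Å for B4-H4 came out 0.02 Å too long, which counts as a hit.

And how long is the new bond to oxygen at the saddle point? The calculated geometries have H3-O6 at 0.97 Å at the product end of the path and H3-O6 at 1.41 Å at the transition state. The forecast of 1.35 Å for H3-O6 came out 0.06 Å too short, which counts as a hit.

Two further distances complete the geometry. The optimised structures have H3-N3 at 1.03 Å at the reactant end of the path and H3-N3 at 1.12 Å at the transition state. At the carbon end there are H4-C7 at 1.41 Å and H4-C7 at 1.11 Å at the product end of the path.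

Lengths say where the atoms sit, and the electrons are the next question. Bond orders are Wiberg bond orders in the IAO basis and charges are IAO charges, at B3LYP-D3(BJ)/def2-SVP. The bond order of H3-O6 at the transition state, 0.25, is smaller than that of H4-C7, 0.41. The bond order of H3-N3 at the transition state, 0.63, is larger than that of B4-H4, 0.54. Between the heavy atoms, the saddle point shows a C7-O6 bond order of 1.43 at the transition state and a B4-N3 bond order of 0.87.

What has happened to the charge by then? Partner A has given up 0.26 e of charge at the transition state, and partner B has taken up 0.26 e of charge at the transition state. Atom by atom, the oxygen end shows a charge of -0.36 e on O6 at the reactant end of the path and a charge of -0.53 e on O6 at the transition state. The boron end shows a charge of -0.35 e on B4 at the reactant end of the path and a charge of -0.17 e on B4 at the transition state. The carbonyl carbon shows a charge of 0.16 e on C7 at the reactant end of the path and a charge of 0.06 e on C7 at the transition state.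

The remaining question is where the saddle point lies along the path. H4-C7 has made 42% of its change in bond order, and B4-H4 has made 45% of its change in bond order. H3-O6 has made 24% of its change in bond order, and H3-N3 has made 24% of its change in bond order. Along the path H3-O6 and H3-N3 change together. The four forming and breaking bonds have made 34% of their change in bond order on average at the transition state. The blind forecast that the transition state would be central does not hold: the transition state is early.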